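Question: when the five-membered cyclic sulfone `CC[C:8]1=[CH:3][CH2:1][S:7](=O)(=O)[C@H:9]1c1ccccc1` gives up sulfur dioxide, what barriers do the paths to the E-alkene and the Z-alkene have, and what sets their transition states apart?

As drawn, the ring holds S7, C1, C3, C8 and C9. S7 bears two oxygens and is bonded to C1 and C9. C1 is a methylene carrying only hydrogens, and C3 carries one hydrogen and a double bond to C8. C8 bears the ethyl group, and C9 bears the phenyl group and one hydrogen. The two reactants, `CC[C:8]1=[CH:3][CH2:1][S:7](=O)(=O)[C@H:9]1c1ccccc1` and `CC[C:8]1=[CH:3][CH2:1][S:7](=O)(=O)[C@@H:9]1c1ccccc1`, are drawn with opposite configuration at C9, but they are simply mirror images, and either enantiomer can take either path.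

Both paths change the same bonds. The two carbon-sulfur bonds, C1-S7 and C9-S7, break, and sulfur dioxide leaves. C1-C3 rises to a double bond, C8-C9 rises to a double bond, and C3-C8 drops to a single bond. The paths carry the names of their alkene: the E-alkene path is `CC[C:8]1=[CH:3][CH2:1][S:7](=O)(=O)[C@H:9]1c1ccccc1>>CC/[C:8]([CH:3]=[CH2:1])=[CH:9]\c1ccccc1.O=[S:7]=O`, and the Z-alkene path is `CC[C:8]1=[CH:3][CH2:1][S:7](=O)(=O)[C@@H:9]1c1ccccc1>>CC/[C:8]([CH:3]=[CH2:1])=[CH:9]/c1ccccc1.O=[S:7]=O`.

From the structures one would expect everything to hang on the way the phenyl group on C9 swings as S7 departs. The forecaster reasoned that the hydrogens on C1 would leave the phenyl group as the one thing that tells the paths apart. The forecaster pictured the phenyl group turning outward on the E-alkene path and inward on the Z-alkene path. Inward rotation should be costly, and it should bring the phenyl ring close to C1. Outward rotation should keep the phenyl group in conjugation with the emerging C8-C9 double bond. The forecaster expected that the E-alkene path would have the lower barrier, and it guessed a size for the gap.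

Unless something else is named, an energy here is an electronic energy at ωB97M-V/def2-TZVP on geometries from B3LYP-D3(BJ)/def2-SVP in the gas phase, and a barrier is counted from the reactant at its lowest located minimum. The blind forecast that the E-alkene path would have the lower barrier holds: the barrier in electronic energy above the reactant at its lowest located minimum at ωB97M-V/def2-TZVP//B3LYP-D3(BJ)/def2-SVP in the gas phase on the Z-alkene path, 36.4 kcal/mol, is higher than that on the E-alkene path, 32.8 kcal/mol. On the size of the gap, the blind forecast of 4.0 kcal/mol for the gap by which the E-alkene path would lie below the other, both barriers taken in electronic energy above the reactant at its lowest located minimum at ωB97M-V/def2-TZVP//B3LYP-D3(BJ)/def2-SVP in the gas phase, came out 0.4 kcal/mol too large, which counts as a hit.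

For the fork as a whole, the barrier in electronic energy above the reactant at its lowest located minimum at ωB97M-V/def2-TZVP//B3LYP-D3(BJ)/def2-SVP in the gas phase of the E-alkene path lies 3.6 kcal/mol below that of the Z-alkene path, and the E-alkene path is favoured over the Z-alkene path, of the paths computed. Beside these, the barrier in electronic energy above the reactant at its lowest located minimum at B3LYP-D3(BJ)/def2-SVP in the gas phase on the E-alkene path, 19.3 kcal/mol, is lower than that on the Z-alkene path, 20.7 kcal/mol. Turning to the two product sides, the reaction energy in electronic energy between the separate, relaxed molecules of the two sides at ωB97M-V/def2-TZVP//B3LYP-D3(BJ)/def2-SVP in the gas phase on the Z-alkene path, 19.3 kcal/mol, and that on the E-alkene path, 18.8 kcal/mol, are about the same.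

For the transition states themselves, by bond order is meant the Wiberg bond order in the IAO basis, by charge the IAO charge, at B3LYP-D3(BJ)/def2-SVP. The transition state is central in both paths. The two paths are about the same in the share of its change in bond order that C1-S7 has made and the charge on C1, all at the transition state. Taking the two carbon-sulfur bonds of one path, C1-S7 and C9-S7 are about equally far along at the E-alkene transition state.

What remains is where the two saddle points differ. Among the atoms of the departing unit, the charge on S7 at the E-alkene transition state, 1.52 e, is more positive than that at the Z-alkene transition state, 1.48 e. The calculation also has -0.19 e on C9 at the E-alkene transition state and -0.17 e on C9 at the Z-alkene transition state. Across the pair, the share of its change in bond order that C9-S7 has made at the Z-alkene transition state, 64%, is larger than that at the E-alkene transition state, 53%.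

Does the barrier go along with the share of its change that C9-S7 has made in this pair?

In this pair the lower barrier in electronic energy above the reactant at its lowest located minimum at ωB97M-V/def2-TZVP//B3LYP-D3(BJ)/def2-SVP in the gas phase goes with the smaller share of its change in bond order that C9-S7 has made at the transition state.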